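Take the bonds in this step: `c1ccc([C:8]2=[CH:2][CH:7]=[CH:6][CH2:4][S:3]2)cc1>>c1ccc([C:8](=[S:3])/[CH:2]=[CH:7]\[CH:6]=[CH2:4])cc1`. S3-C4 has to break, and no pair of atoms that stand apart on the left has to join on the right. That is all the making and breaking of bonds the drawing asks for, so S3-C4 is the bond to keep your eye on today.

Now read the rest off the two structures, as you can do with a pencil. On the left you have a six-membered ring with one sulfur and five carbons. Going round it, you meet S3, C4, C6, C7, C2 and C8, and then S3 again. The phenyl group stands on C8, on both sides of the arrow. C4 is the saturated ring carbon, a methylene between S3 and C6. Next compare the drawn double bonds. S3-C8 rises to a double bond, C4-C6 rises to a double bond and C7-C2 rises to a double bond. C6-C7 drops to a single bond and C2-C8 drops to a single bond. On the right, then, you have an open chain, with C4 as a methylene end and S3 as the thiocarbonyl sulfur on C8.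

As drawn, from left to right, this step is a six-electron ring opening of a 2H-thiopyran, in which the bond from sulfur to the saturated ring carbon breaks, to an open-chain thiocarbonyl compound with a cis middle double bond.

Before you walk along the path, you need two conventions. Unless something else is named, barriers are counted from the minimum at the reactant end of the path and given in electronic energy, in the gas phase, at B3LYP-D3(BJ)/def2-SVP. Also, by bond order is meant the Wiberg bond order in the IAO basis.

Put your finger on S3 and C4 and set off from the reactant end. Look at S3-C4: once 23% of the stretch of the path in which the bonds change lies behind, the electronic energy at B3LYP-D3(BJ)/def2-SVP in the gas phase has come to 15.3 kcal/mol above the minimum at the reactant end of the path; S3-C4 measures 2.16 Å (bond order 0.84).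

Stay with this bond. At what point of the stretch has S3-C4 gone through half of its change? S3-C4 reaches half of its change at 51% of the stretch of the path in which the bonds change.

And where does the transition state lie? The transition state comes at 67% of that stretch.

How high does it stand? The calculation gives a barrier of 25.7 kcal/mol in electronic energy above the minimum at the reactant end of the path at B3LYP-D3(BJ)/def2-SVP in the gas phase. Beside it stands a barrier of 33.1 kcal/mol in electronic energy above the minimum at the reactant end of the path at ωB97M-V/def2-TZVP//B3LYP-D3(BJ)/def2-SVP in the gas phase.

How far has the breaking bond S3-C4 come at the transition state? Early or late is judged here by the bond order: the breaking bond has come 73% of its way at the transition state (early under 40%, late over 60%), which makes it late; the place on the way, in per cent of the stretch, is a second measure.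

Now go back to S3-C4 and walk on: once 97% of the stretch of the path in which the bonds change lies behind, the electronic energy at B3LYP-D3(BJ)/def2-SVP in the gas phase has come to 24.0 kcal/mol above the minimum at the reactant end of the path; S3-C4 measures 2.88 Å (bond order 0.12).

The path goes on beyond the point at 97% of that stretch: the energy there is still 4.5 kcal/mol above the minimum at the product end of the path. The step as a whole comes with a 19.5 kcal/mol reaction energy in electronic energy between the minima at the two ends of the path at B3LYP-D3(BJ)/def2-SVP in the gas phase.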